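Nothing is taken on trust here; each claim waits for its number.

Begin at the reactant end, with every bond still as drawn. The reactant is `C=[CH:6][C:7](=O)[O:8][C:4](=O)CN`, a mixed anhydride in which O8 joins two carbonyl carbons, C7 and C4. C7 carries the vinyl carbon C6, and C4 carries the methylene group that bears the amine. The products are `C=[CH:6][C:4](=O)CN` and `O=[C:7]=[O:8]`.

What has to change can be read from these structures. C4-C6 forms. C7-C6 breaks. C4-O8 breaks. O8 leaves with C7, and C7-O8 rises to a double bond in the small product. The four reacting atoms C4, C6, C7 and O8 make a ring of four atoms at the transition state.

What is still open? Where on the path does the transition state lie? How high is it? Do the two breaking bonds change together or one after the other?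

Any word on the state of a bond needs a definition: the charges are IAO charges and the bond orders are of Wiberg's kind, in the IAO basis. Any energy needs a convention as well: energies are given in electronic energy at B3LYP-D3(BJ)/def2-SVP in the gas phase, unless something else is named, and a barrier is counted from the minimum at the reactant end of the path.

Now walk along the path. The place to look is the anhydride link from C4 to O8, next to the gap between C4 and C6 and the bond that holds C6 on C7. In the calculation, 26% into the stretch of the path in which the bonds change, the electronic energy at B3LYP-D3(BJ)/def2-SVP in the gas phase stands at 26.8 kcal/mol above the minimum at the reactant end of the path; C4-C6 is 2.22 Å long (bond order 0.10), C7-C6 is 1.52 Å long (0.93), C4-O8 is 1.66 Å long (0.67).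

A single point does not give a sequence for the two breaking bonds, and a sceptic wants that stated directly. As for the sequence, along the path C7-C6 lags behind C4-O8.

Next comes the top of the path. Where on the path does it lie? By the computed bond changes, the transition state comes at 59% of the stretch of the path in which the bonds change.

How high is that top? The path's own level gives a barrier of 51.5 kcal/mol in electronic energy above the minimum at the reactant end of the path at B3LYP-D3(BJ)/def2-SVP in the gas phase. One functional alone is thin evidence, and a second energy on the same geometry yields a barrier of 57.1 kcal/mol in electronic energy above the minimum at the reactant end of the path at ωB97M-V/def2-TZVP//B3LYP-D3(BJ)/def2-SVP in the gas phase.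

What remains is the product end. There the things to check are whether C6 now sits on C4, and how far the departing fragment of C7 and O8 is from both of its former partners. At that end of the computed path, 99% into the stretch of the path in which the bonds change, the electronic energy at B3LYP-D3(BJ)/def2-SVP in the gas phase stands at 12.1 kcal/mol above the minimum at the reactant end of the path; C4-C6 is 1.52 Å long (bond order 0.98), C7-C6 is 2.30 Å long (0.07), C4-O8 is 2.25 Å long (0.04).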